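The ring of atoms in which the bonds change has six members at the saddle point, and the reaction as drawn shows where they come from: `C/[CH:9]=[CH:5]/[CH:8]=[CH:1]/C.COC(=O)[C:2]#[C:4]C>>COC(=O)[C:2]1=[C:4](C)[C@H:9](C)[CH:5]=[CH:8][C@@H:1]1C`. C9, C5, C8 and C1 belong to the chain with its two double bonds, and C4 and C2 are the two carbons of the triple bond. C9 and C1, the ends of that chain, each bear a methyl group. C2 bears the ester group and C4 a methyl group. Two bonds form, C9-C4 and C1-C2. C9-C5 and C8-C1 drop to a single bond, and C5-C8 rises to a double bond. C4-C2 is a triple bond on the left and a double bond in the product. The product as drawn has a six-membered ring, and C9 and C1 are its two stereocentres.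

As drawn, from left to right, this step is a Diels-Alder reaction with an alkyne as the dienophile. Turning an acyl group about its bond to the alkyne carbon can give more than one saddle point, and only one of them is given here, so its barrier is not shown to be the lowest; in a check of twelve reactions of ester and ketone alkynes (b3lyp-d3bj with def2-svp, three starts each, one group turned) two or three were found, the next about as high as the lowest on ten.

The saddle point and the minima on both sides were optimised at B3LYP-D3(BJ)/def2-SVP, and each of the other levels is a single point on those structures. What barrier does the level of the geometry give? How large is the number with a different basis set, and how large with other functionals? And what becomes of the reaction energy?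

Energies are given in electronic energy at B3LYP-D3(BJ)/def2-SVP in the gas phase and a barrier is counted from the separated molecules, unless something else is named. The calculation gives a 16.4 kcal/mol barrier in electronic energy above the separated molecules at B3LYP-D3(BJ)/def2-SVP in the gas phase. With a change of basis set comes a 19.6 kcal/mol barrier in electronic energy above the separated molecules at B3LYP-D3(BJ)/def2-TZVP//B3LYP-D3(BJ)/def2-SVP in the gas phase. A change of functional on that basis set brings a 22.3 kcal/mol barrier in electronic energy above the separated molecules at ωB97M-V/def2-TZVP//B3LYP-D3(BJ)/def2-SVP in the gas phase. One further functional, with a basis set of its own, brings a 22.2 kcal/mol barrier in electronic energy above the separated molecules at ωB97X-D/6-311+G(d,p)//B3LYP-D3(BJ)/def2-SVP in the gas phase.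

Now the reaction energies, in the same order of levels. Over the whole step the starting point is a reaction energy that comes to -61.1 kcal/mol in electronic energy between the separate, relaxed molecules of the two sides at B3LYP-D3(BJ)/def2-SVP in the gas phase. The change of basis set brings a reaction energy that comes to -52.4 kcal/mol in electronic energy between the separate, relaxed molecules of the two sides at B3LYP-D3(BJ)/def2-TZVP//B3LYP-D3(BJ)/def2-SVP in the gas phase. Next stands a reaction energy that comes to -60.6 kcal/mol in electronic energy between the separate, relaxed molecules of the two sides at ωB97M-V/def2-TZVP//B3LYP-D3(BJ)/def2-SVP in the gas phase. The last of the four is a reaction energy that comes to -61.1 kcal/mol in electronic energy between the separate, relaxed molecules of the two sides at ωB97X-D/6-311+G(d,p)//B3LYP-D3(BJ)/def2-SVP in the gas phase.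

How far, then, does each barrier stand from the value at the level of the geometry? In electronic energy in the gas phase, the change from B3LYP-D3(BJ)/def2-SVP to B3LYP-D3(BJ)/def2-TZVP//B3LYP-D3(BJ)/def2-SVP raises the barrier, counted from the separated molecules, by 3.2 kcal/mol. For the next level in the order, in electronic energy in the gas phase, the change from B3LYP-D3(BJ)/def2-SVP to ωB97M-V/def2-TZVP//B3LYP-D3(BJ)/def2-SVP raises the barrier, counted from the separated molecules, by 5.9 kcal/mol. Finally, in electronic energy in the gas phase, the change from B3LYP-D3(BJ)/def2-SVP to ωB97X-D/6-311+G(d,p)//B3LYP-D3(BJ)/def2-SVP raises the barrier, counted from the separated molecules, by 5.8 kcal/mol.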